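At the reactant end of the path stand an azomethine imine and an alkene, and the reaction as drawn is `CC(=O)[N-:3][N+:5](C)=[CH2:9].C/[CH:4]=[CH:7]/C#N>>CC(=O)[N:3]1[N:5](C)[CH2:9][C@H:4](C)[C@H:7]1C#N`. The step drawn here, read from left to right, is a 1,3-dipolar cycloaddition of an azomethine imine to an alkene.

In the azomethine imine, N3 carries an acetyl group and the formal negative charge. N3 is bonded to N5, which carries a methyl group and the formal positive charge, and N5 is double-bonded to the methylene carbon C9. In the alkene, C4 carries a methyl group, C7 carries a cyano group, and the two are joined by the double bond C4-C7.

Reading the two sides against each other, two bonds form: C9-C4 and N3-C7. Each joins an end of the azomethine imine to an end of the alkene, C9 to the methyl-bearing C4 and N3 to the cyano-bearing C7. C9-N5 drops to a single bond and C4-C7 drops to a single bond. The product holds a five-membered ring with two adjacent nitrogen atoms. In the product, N3 keeps its acetyl group, N5 its methyl group, C4 its methyl group and C7 its cyano group. The path followed here passes through the endo transition state.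

Two conventions come in here. Unless something else is named, an energy here is an electronic energy at B3LYP-D3(BJ)/def2-SVP in the gas phase, and a barrier is counted from the complex of the two partners. By bond order is meant the Wiberg bond order in the IAO basis. The pairs of atoms to look at are C9 with C4 and N3 with C7: at 2% of the stretch of the path in which the bonds change the electronic energy at B3LYP-D3(BJ)/def2-SVP in the gas phase is 3.0 kcal/mol above the complex of the two partners, with C9-C4 at 2.71 Å (bond order 0.08), N3-C7 at 2.63 Å (0.06).

How high is the saddle point of this path? The calculation gives a barrier in electronic energy above the complex of the two partners at B3LYP-D3(BJ)/def2-SVP in the gas phase that comes to 8.2 kcal/mol. Beside it stands a barrier in electronic energy above the complex of the two partners at ωB97M-V/def2-TZVP//B3LYP-D3(BJ)/def2-SVP in the gas phase that comes to 12.5 kcal/mol.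

Where does the transition state lie? The transition state comes at 37% of the stretch of the path in which the bonds change. Judged by how far the bond changes have come, the transition state is early. At the saddle point, look again at C9 with C4 and N3 with C7: at 37% of the stretch of the path in which the bonds change the electronic energy at B3LYP-D3(BJ)/def2-SVP in the gas phase is 8.2 kcal/mol above the complex of the two partners, with C9-C4 at 2.15 Å (bond order 0.39), N3-C7 at 2.36 Å (0.23).

At 37% of that stretch the path is not yet at its end: the energy there lies 42.0 kcal/mol above the minimum at the product end of the path. The whole path has a -33.8 kcal/mol reaction energy in electronic energy between the minima at the two ends of the path at B3LYP-D3(BJ)/def2-SVP in the gas phase.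

Do C9-C4 and N3-C7 change together or one after the other? Along the path N3-C7 lags behind C9-C4. C9-C4 is half changed at 43% of the stretch of the path in which the bonds change, and N3-C7 is half changed at 64% of that stretch.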